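What could the forecaster see? The two drawn structures, the list of bonds that change, and the question. No energy, no length, no bond order. I put myself in the same seat and read the reaction: `[H]/N=[C:5](/[C:6](N)=[N:8]/N)[CH2:7]C>>C[CH2:7][N:8](N)[C:6](N)=[C:5]=N`.

I read the reactant. C5 carries an imine nitrogen, the ethyl group through C7, and C6. C6 carries an amino group and a double bond to N8. N8 carries a further amino group. Now the product. The ethyl group sits on N8. C7-N8 forms. C7-C5 breaks. C6-C5 rises to a double bond. C6-N8 drops to a single bond. The four reacting atoms close a ring of four at the saddle point. That much is plain from the drawings.

Now the forecaster's reasoning. The forecaster reasoned that a saturated carbon has no lone pair and no vacant orbital to help it. It reasoned that such a carbon would be held only in part by both its partners at the saddle point. The forecaster judged that a shift of this kind should be electronically disfavoured, and that the amino groups could do nothing efficient for a bridging alkyl carbon. The barrier was therefore expected to be very high. The forecaster thought that the product, a cumulene, should cost energy against the conjugated reactant. It inferred that the transition state should be late. The forming bond to nitrogen was expected to be fairly well developed, and the breaking carbon-carbon bond was expected to be considerably stretched. The forecaster expected both partial bonds to have much the same length, with the breaking one expected to be the longer.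

Now the calculation. I take geometry before energy. The saddle point shows lengths of 2.08 Å for C7-N8 and 2.40 Å for C7-C5 at the transition state. For how much bonding is left I need a convention: the charges are IAO charges and the bond orders are of Wiberg's kind, in the IAO basis, at B3LYP-D3(BJ)/def2-SVP on the data set's geometries. The calculation gives a C7-N8 bond order of 0.42 at the transition state and a C7-C5 bond order of 0.34. The two bonds inside the three-atom unit come next, with a C6-C5 bond order of 1.26 and a C6-N8 bond order of 1.38. On how far each has come: C7-N8 has made 42% of its change in bond order, and C7-C5 has made 66% of its change in bond order. I note the comparison: at the transition state, C7-N8 is less advanced than C7-C5. Over both bonds, on average the two forming and breaking bonds stand at 54% of their change in bond order at the transition state. The migrating carbon is next: the calculation gives C7 with a charge of -0.21 e.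

Now I need energies. A convention again: energies are given in electronic energy at B3LYP-D3/TZVP in the gas phase, unless something else is named, and a barrier is counted from the reactant as the data set optimised it on its own. The energies are the RGD1 data set's own, at B3LYP-D3/TZVP; the set assigned the saddle point to this reaction with a trained classifier and reports no path followed from it at a DFT level; bond orders and charges are ours, at B3LYP-D3(BJ)/def2-SVP on the data set's geometries. The calculation gives a barrier of 95.5 kcal/mol in electronic energy at B3LYP-D3/TZVP in the gas phase (above the reactant as the data set optimised it on its own). Between the two sides it gives a reaction energy of 44.3 kcal/mol in electronic energy at B3LYP-D3/TZVP in the gas phase (between the molecules of the two sides, each as the data set optimised it on its own). For the way back it gives a reverse barrier of 51.2 kcal/mol in electronic energy at B3LYP-D3/TZVP in the gas phase (above the product as the data set optimised it on its own).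

I go through the guesses one by one. On the height: the blind forecast of 58.0 kcal/mol for the barrier in electronic energy at B3LYP-D3/TZVP in the gas phase (above the reactant as the data set optimised it on its own) came out 37.5 kcal/mol too low. On the forming bond: the blind forecast of 1.95 Å for C7-N8 at the transition state came out 0.13 Å too short, which counts as a hit. On the breaking bond: the forecast of 2.10 Å for C7-C5 came out 0.30 Å too short. On the look of the saddle point: the blind forecast that the transition state would be late does not hold: the transition state is central.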